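The bonds to be made and broken stand in the labelled reaction `[CH:8]#[N+:3][CH2-:9].C1CC1[N:7]=[CH2:1]>>C1CC1[N:7]1[CH2:9][N:3]=[CH:8][CH2:1]1`. As drawn, from left to right, this step is a 1,3-dipolar cycloaddition of a nitrile ylide to an imine. Two bonds form, C8-C1 and C9-N7, and no link between two atoms is severed. The left side holds two molecules. The nitrile ylide `[CH:8]#[N+:3][CH2-:9]` is a chain of three heavy atoms: C8 carries one hydrogen and a triple bond to N3, and C9 is a methylene end. It bears a formal positive charge on N3 and a formal negative charge on C9. The imine `C1CC1[N:7]=[CH2:1]` has a double bond between C1 and N7; C1 is a methylene end, and N7 carries a cyclopropyl group. The one product molecule, `C1CC1[N:7]1[CH2:9][N:3]=[CH:8][CH2:1]1`, is a five-membered ring of three carbons and two nitrogens. C1-N7 drops to a single bond. The triple bond at C8 appears as a double bond to N3, and the formal charges are gone. Energies, geometries and harmonic frequencies alike come from B3LYP-D3(BJ)/def2-SVP, gas phase; the class is one in which two molecules become one; each reaction energy is the difference between the separate, relaxed molecules of the two sides: what the product side has, less what the reactant side has. This step's reaction energy is -61.7 kcal/mol in electronic energy and -55.5 kcal/mol with zero-point energy: a correction of +6.2 kcal/mol. Every vibration keeps some energy even at absolute zero, its zero-point energy; where two molecules join, part of their translation and rotation turns into new vibrations, which add to the product side's zero-point energy. Taking every class together, over 22,029 computed steps in which two molecules become one, none larger than 28 non-hydrogen atoms, around a median of +4.5 kcal/mol, four in five of the corrections lie from +3.4 kcal/mol to +5.6 kcal/mol; a step of an unknown class can go by this: add 4.5 kcal/mol to its electronic reaction energy, give or take 1.1 kcal/mol. That count is mostly of cycloadditions, though, and a whole class of any kind can lie outside its margin. Counting this class alone, 45 steps give a median correction of +5.9 kcal/mol, four in five between +5.7 kcal/mol and +6.5 kcal/mol; this step's own correction lies inside that range. To estimate the reaction energy with zero-point energy of a further step of this class, add 5.9 kcal/mol to its electronic reaction energy and allow 0.6 kcal/mol (how far that range reaches from its median); the margins told here describe the correction's spread, not the reaction energy's accuracy. The coarser rule, worked on this step, gives -57.2 kcal/mol where the calculation has -55.5 kcal/mol: 1.7 kcal/mol apart, outside the coarser rule's margin of 1.1 kcal/mol. By the class's rule the estimate is -61.7 kcal/mol plus 5.9 kcal/mol, or -55.8 kcal/mol: a gap of 0.3 kcal/mol to the computed -55.5 kcal/mol, inside that rule's margin of 0.6 kcal/mol; the nearer estimate is the class's.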